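`C[C@:9](c1ccc(Cl)cc1)([CH2:6][CH:8]=[CH2:1])[CH:2]=[CH2:7]`

Start with what you can read off the drawing. The carbon C9 is quaternary: it bears a methyl group and a para-chlorophenyl group, and it is joined to C2 and to C6. C2 is the inner carbon of a vinyl group whose end is C7. C6 is a methylene carbon that leads on to C8, and C8 is double-bonded to the end carbon C1. So C1 and C7 are the two alkene ends of the chain.

Here is the step as drawn: `C[C@:9](c1ccc(Cl)cc1)([CH2:6][CH:8]=[CH2:1])[CH:2]=[CH2:7]>>C/[C:9](c1ccc(Cl)cc1)=[CH:2]\[CH2:7][CH2:1][CH:8]=[CH2:6]`. As drawn, from left to right, this step is a Cope rearrangement.

Across the arrow, C1-C7 forms and C6-C9 breaks. C8-C6 rises to a double bond and C9-C2 rises to a double bond, while C1-C8 drops to a single bond and C2-C7 drops to a single bond. On the right, C9 still bears its methyl group and its para-chlorophenyl group.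

What should you expect from the structures alone? The forecaster reasoned that the aryl ring on C9 would stabilize radical character there and assist cleavage of C6-C9. The forecaster expected C6-C9 to change before C1-C7. The forecaster judged the step to be downhill, and it reasoned that the transition state should therefore sit before the midpoint and count as early. The forecaster pictured a single transition state with no intermediate between the two ends. The forecaster reasoned that a boat ring of six atoms would cost extra energy, and it reasoned that the methyl and aryl groups on the breaking bond should take some of that back.

Now follow the path. The level is B3LYP-D3(BJ)/def2-SVP in the gas phase, the energies are given in electronic energy and a barrier is counted from the minimum at the reactant end of the path, unless something else is named. This step's numbers are for its boat transition state. Charges are IAO charges and bond orders are Wiberg bond orders in the IAO basis.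

Where does the transition state lie? The transition state comes at 50% of the stretch of the path in which the bonds change. Now watch C1-C7 and C6-C9 at that point: 50% into the stretch of the path in which the bonds change, the electronic energy at B3LYP-D3(BJ)/def2-SVP in the gas phase stands at 34.6 kcal/mol above the minimum at the reactant end of the path; C1-C7 is 2.37 Å long (bond order 0.31), C6-C9 is 2.32 Å long (0.34). The blind forecast that the transition state would be early does not hold: at the transition state the two forming and breaking bonds stand, on average, at 48% of their change in bond order; under 40% counts as early and over 60% as late, so it is central; the per cent of the stretch measures something else, the place on the way.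

How high is the climb? In the calculation the climb comes out as a 44.4 kcal/mol barrier at ωB97M-V/def2-TZVP//B3LYP-D3(BJ)/def2-SVP in the gas phase, in electronic energy, above the minimum at the reactant end of the path. Beside it stands a 34.6 kcal/mol barrier at B3LYP-D3(BJ)/def2-SVP in the gas phase, in electronic energy, above the minimum at the reactant end of the path. The blind forecast of 38.0 kcal/mol for the barrier in electronic energy above the minimum at the reactant end of the path at B3LYP-D3(BJ)/def2-SVP in the gas phase lies 3.4 kcal/mol over the calculated value.

Do the two bonds change together or one after the other? The blind forecast that C6-C9 would change before C1-C7 along the path holds: along the path C6-C9 changes before C1-C7. C6-C9 has made half of its change by 39% of the stretch of the path in which the bonds change, and C1-C7 has made half of its change by 62% of that stretch. On the profile as a whole, the blind forecast that the path would run in one stage holds: the path has a single stage.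

Now look at C1-C7 and C6-C9 once more: 96% into the stretch of the path in which the bonds change, the electronic energy at B3LYP-D3(BJ)/def2-SVP in the gas phase stands at 12.6 kcal/mol above the minimum at the reactant end of the path; C1-C7 is 1.74 Å long (bond order 0.88), C6-C9 is 2.70 Å long (0.02). At 96% of that stretch the path is not yet at its end: the energy there lies 18.8 kcal/mol above the minimum at the product end of the path. The calculation gives a -6.2 kcal/mol reaction energy at B3LYP-D3(BJ)/def2-SVP in the gas phase, in electronic energy, between the minima at the two ends of the path.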